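Look at `C=[CH:8][C:7](=C)[CH:6](C)[OH:1]>>C[CH:6]=[O:1].C=[C:8]=[C:7]=C.[H][H]`: H1-H8 has to form, and C8-H8, C6-C7 and O1-H1 have to break. The steps classed with this one are steps that start from one molecule, taken from two public data sets and computed anew; they share one pattern of bonds with it: a hydrogen-hydrogen bond forms, a carbon-carbon bond breaks, a carbon-hydrogen bond breaks, a hydrogen-oxygen bond breaks, a carbon-carbon single bond becomes a double bond and a carbon-oxygen single bond becomes a double bond. For the class it counts which bonds change and which of them share an atom, nothing else in the molecule; no member has more than 8 non-hydrogen atoms.

What is the starting molecule? It is a secondary alcohol attached to a diene. C6 carries O1, a methyl group and one hydrogen, and O1 carries H1. C6 is also joined to C7, an inner carbon of the diene, and C7 bears a methylene end by a double bond. Its neighbour C8 bears H8 and another methylene end, again by a double bond. How far apart do the two departing hydrogens start? H1 stands on O1 and H8 stands on C8, and three bonds separate those two heavy atoms, along O1-C6, C6-C7 and C8-C7. At the saddle point, the reacting atoms O1, H1, H8, C8, C7 and C6 form a ring of six atoms. What do you have at the end? Three molecules. One is acetaldehyde: C6-O1 rises to a double bond, and C6 now bears that oxygen, the methyl group and its hydrogen. Another is butatriene: C8-C7 rises to a double bond, four carbons now stand joined by three double bonds in a row, and C8 bears no hydrogen. The third is the hydrogen molecule made of H1 and H8.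

In this class one molecule passes through the saddle point; its barriers here are measured from the minimum at the reactant end of the path, at B3LYP-D3(BJ)/def2-SVP, gas phase, on that level's own geometries and harmonic frequencies. The energy that vibrations keep at absolute zero, the zero-point energy, differs between starting point and saddle point: that difference is added to the electronic barrier. This step has an electronic barrier of 99.4 kcal/mol; with zero-point energy it stands at 90.4 kcal/mol: a correction of -9.0 kcal/mol. In the 41 steps counted for this class the median correction is -7.3 kcal/mol, four in five from -8.4 kcal/mol to -6.2 kcal/mol; this step's correction lies under that range. With 7.3 kcal/mol taken off, the electronic barrier met the barrier with zero-point energy within 1.1 kcal/mol in at least four of five counted steps; the same serves for a further step of the class. For this step the median correction gives 92.1 kcal/mol, the computed barrier 90.4 kcal/mol: a gap of 1.7 kcal/mol, outside the margin.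

How often such an estimate holds was counted on some computed cases of the class; for further cases it may hold less often.

This step's electronic barrier is better taken from ωB97M-V/def2-TZVP, which on the same geometries gives 110.3 kcal/mol.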